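`[CH:4]#[CH:3].COc1ccc([S:5][OH:2])cc1`

What can be taken from the drawing alone? Sulfur S5 carries a benzene ring, which has a methoxy group para to S5, and the oxygen O2; O2 in turn carries the hydrogen H2. The other molecule is an alkyne whose carbons C3 and C4 each carry one hydrogen and nothing else. The one substituent beside any reacting atom is therefore the aryl ring on S5.

The step as drawn is `[CH:4]#[CH:3].COc1ccc([S:5][OH:2])cc1>>COc1ccc([S@:5]([CH:3]=[CH2:4])=[O:2])cc1`. As drawn, from left to right, this step is a syn addition of a sulfenic acid to an alkyne over five centres, giving the vinyl sulfoxide.

The structures also say what has to change. C4-H2 forms, C3-S5 forms, and O2-H2 breaks. C4-C3 is drawn triple on the left and double on the right, and S5-O2 single on the left and double on the right.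

A careful reader now asks what any barrier for this step is worth. The saddle point and the minima on both sides were optimised at B3LYP-D3(BJ)/def2-SVP, and every other level here is a single point on those geometries. How far does the barrier differ from level to level? Do both of the other levels differ from the first in the same direction? And how high is the barrier at each? What follows is electronic energy at B3LYP-D3(BJ)/def2-SVP in the gas phase wherever nothing else is named, with each barrier counted from the separated molecules.

What does the first of the other levels do to the number? Set against B3LYP-D3(BJ)/def2-SVP, PBE0-D3(BJ)/def2-TZVP//B3LYP-D3(BJ)/def2-SVP lowers the barrier, counted from the separated molecules, by 2.4 kcal/mol, both in electronic energy in the gas phase. And the second? Set against B3LYP-D3(BJ)/def2-SVP, ωB97X-D/def2-TZVP//B3LYP-D3(BJ)/def2-SVP raises the barrier, counted from the separated molecules, by 5.2 kcal/mol, both in electronic energy in the gas phase.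

Those are differences, and a difference needs its figures. For this saddle point the calculation gives a barrier in electronic energy above the separated molecules at B3LYP-D3(BJ)/def2-SVP in the gas phase that comes to 7.3 kcal/mol. Next in the same order comes a barrier in electronic energy above the separated molecules at PBE0-D3(BJ)/def2-TZVP//B3LYP-D3(BJ)/def2-SVP in the gas phase that comes to 4.9 kcal/mol. The third figure is a barrier in electronic energy above the separated molecules at ωB97X-D/def2-TZVP//B3LYP-D3(BJ)/def2-SVP in the gas phase that comes to 12.5 kcal/mol.

One question remains: what separates the two sides of the arrow, with each molecule taken apart and relaxed? The step carries a -27.4 kcal/mol reaction energy in electronic energy between the separate, relaxed molecules of the two sides at B3LYP-D3(BJ)/def2-SVP in the gas phase. Next stands a -39.0 kcal/mol reaction energy in electronic energy between the separate, relaxed molecules of the two sides at PBE0-D3(BJ)/def2-TZVP//B3LYP-D3(BJ)/def2-SVP in the gas phase. The third figure is a -33.8 kcal/mol reaction energy in electronic energy between the separate, relaxed molecules of the two sides at ωB97X-D/def2-TZVP//B3LYP-D3(BJ)/def2-SVP in the gas phase.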